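In `CCC/[N:5]=[CH:1]/[C:8](C(=O)OC)=[N+:9]=[N-:6]>>CCC[n:5]1[cH:1][c:8](C(=O)OC)[n:9][n:6]1` one bond has to form, N5-N6, and no bond has to break. As drawn, from left to right, this step is a ring closure of an alpha-diazoimine to a 1,2,3-triazole.

The reactant is an open chain of five atoms running from N5 to N6. N5 carries the propyl group and a double bond to C1. C1 carries one hydrogen and a single bond to C8. C8 carries the methyl ester group and a double bond to N9, and N9 has a double bond to the terminal N6, which bears no substituent. Formal charges stand on two atoms of the chain: plus on N9, minus on N6.

The product is a five-membered ring of three adjacent nitrogens and two carbons, drawn with no formal charges. The new N5-N6 bond joins the two ends of the chain, and N5 then has bonds to C1, to N6 and to the propyl carbon. Written with alternating single and double bonds, the ring shows a change at three further positions: N5-C1 drops to a single bond, C1-C8 rises to a double bond, and C8-N9 drops to a single bond.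

A reaction energy is the difference between the reactant and the product, each at its lowest located minimum; electronic energies in the gas phase are used throughout; the geometries come from B3LYP-D3(BJ)/def2-SVP and stay the same at both levels. At B3LYP-D3(BJ)/def2-SVP this step's reaction energy is -18.2 kcal/mol; at B3LYP-D3(BJ)/def2-TZVP it is -16.0 kcal/mol; the shift is +2.2 kcal/mol. Over 92 counted steps of this class, shifts run from +1.9 kcal/mol to +2.8 kcal/mol in eight cases of ten, with a median of +2.3 kcal/mol; this step is among those counted and lies inside that span. For a further step in this class, add 2.3 kcal/mol to the value at B3LYP-D3(BJ)/def2-SVP, and the result estimates its reaction energy at B3LYP-D3(BJ)/def2-TZVP, give or take 0.5 kcal/mol (how far the span above reaches from its median); the margin tells how well the one level can stand in for the other in this class, not how accurate either is. Worked on this step, -18.2 kcal/mol plus 2.3 kcal/mol makes -15.9 kcal/mol; at B3LYP-D3(BJ)/def2-TZVP the calculation gives -16.0 kcal/mol; the difference, 0.1 kcal/mol, is inside the margin.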